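`N#Cc1ccc([C:9]#[N+:6][CH-:4][C:3](C(F)(F)F)=[CH2:2])cc1`

At the reactant end of the path, the five labelled atoms C9, N6, C4, C3 and C2 form an open chain. The reaction as drawn is `N#Cc1ccc([C:9]#[N+:6][CH-:4][C:3](C(F)(F)F)=[CH2:2])cc1>>N#Cc1ccc([C:9]2=[N:6][CH:4]=[C:3](C(F)(F)F)[CH2:2]2)cc1`. As drawn, from left to right, this step is a 1,5-electrocyclisation of a C-vinyl nitrile ylide. C9 carries a benzene ring with a cyano group in the para position, and that cyano group bears no label. C9 is drawn with a triple bond to N6, which holds a positive formal charge. N6 is joined by a single bond to C4, a carbon with one hydrogen and a negative formal charge. C4 is joined by a single bond to C3, which bears the trifluoromethyl group, and C3 has a double bond to C2, a methylene end. C9 and C2 are thus the two ends of the chain, so a ring closes when they join.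

The product is drawn with a five-membered ring and with no formal charges. Going round that ring, C9 has a double bond to N6, N6 a single bond to C4, C4 a double bond to C3, C3 a single bond to C2, and C2 a single bond to C9. One bond forms: C9-C2. C3-C2 drops to a single bond, and C4-C3 rises to a double bond. C9-N6 is drawn triple in the reactant and double in the product.

With the drawn changes named, the path itself comes next. What follows is electronic energy at B3LYP-D3(BJ)/def2-SVP in the gas phase, with each barrier counted from the minimum at the reactant end of the path, wherever nothing else is named. Bond orders are Wiberg bond orders in the IAO basis. For C9 and C2, 25% into the stretch of the path in which the bonds change, the electronic energy at B3LYP-D3(BJ)/def2-SVP in the gas phase stands at 11.5 kcal/mol above the minimum at the reactant end of the path; C9-C2 is 2.53 Å long (bond order 0.26).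

How high is the barrier to joining C9 and C2? The calculation gives a barrier of 11.7 kcal/mol at B3LYP-D3(BJ)/def2-SVP in the gas phase, in electronic energy, above the minimum at the reactant end of the path. Beside it stands a barrier of 9.7 kcal/mol at ωB97M-V/def2-TZVP//B3LYP-D3(BJ)/def2-SVP in the gas phase, in electronic energy, above the minimum at the reactant end of the path. Where does the transition state lie? The transition state comes at 31% of the stretch of the path in which the bonds change. Is that place early or late by the measure of the forming bond? Early or late is judged here by the bond order: the forming bond has come 25% of its way at the transition state (early under 40%, late over 60%), which makes it early; the place on the way, in per cent of the stretch, is a second measure. The path runs in one stage. At which point of the stretch does C9-C2 pass the middle of its change? C9-C2 reaches half of its change at 49% of the stretch of the path in which the bonds change.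

Past the barrier, C9 and C2 stay the atoms to look at. For this pair, 95% into the stretch of the path in which the bonds change, the electronic energy at B3LYP-D3(BJ)/def2-SVP in the gas phase stands at 25.8 kcal/mol below the minimum at the reactant end of the path; C9-C2 is 1.70 Å long (bond order 0.94). At 95% of that stretch the path is not yet at its end: the energy there lies 19.1 kcal/mol above the minimum at the product end of the path. The step has a reaction energy of -44.9 kcal/mol at B3LYP-D3(BJ)/def2-SVP in the gas phase, in electronic energy, between the minima at the two ends of the path. This step's reaction energy is better taken from ωB97M-V/def2-TZVP, which on the same geometries gives -52.9 kcal/mol.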